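You asked: how high is the barrier of this step, and what exactly does that number mean? Start with the reaction as drawn: `COc1ccc([C:6]2=[C:7](C)[C:4](=O)[C:8](=[O:3])[N:5]2C)cc1>>COc1ccc(/[C:6]([C:7](C)=[C:4]=O)=[N:5]\C)cc1.[C-:8]#[O+:3]`. The reactant holds a five-membered ring. C8 carries O3 as a carbonyl group and sits between N5 and C4. C4 also carries a carbonyl oxygen, N5 bears a methyl group, C7 bears a methyl group, and C6 bears the methoxyphenyl group.

The step drawn here, read from left to right, is a loss of carbon monoxide from a pyrrole-2,3-dione to an imidoylketene.

Two bonds break, N5-C8 and C8-C4. In the same step, N5-C6 rises to a double bond, C4-C7 rises to a double bond, C8-O3 rises to a triple bond, and C7-C6 drops to a single bond.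

What would one expect from these structures alone? The forecaster reasoned that the link between the two carbonyl carbons should be weak. It thought the amide-type bond from N5 to C8 would be much stronger. It expected the breaking of that bond to be what raises the barrier. For the energy of the whole step, the forecaster reasoned that the nitrogen lone pair would be redeployed into the new imine. It thought the methoxyphenyl group would conjugate with that imine and help the product side. It expected the opening of the ring and this conjugation to nearly balance the loss of the amide bond. The forecaster concluded that the step would be slightly uphill in electronic energy.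

Now to the calculation: the level is ωB97M-V/def2-TZVP//B3LYP-D3(BJ)/def2-SVP in the gas phase and the energies are given in electronic energy, unless something else is named; a barrier is counted from the reactant at its lowest located minimum. For the climb itself, the calculation arrives at a 48.3 kcal/mol barrier in electronic energy above the reactant at its lowest located minimum at ωB97M-V/def2-TZVP//B3LYP-D3(BJ)/def2-SVP in the gas phase. The blind forecast of 33.0 kcal/mol for the barrier in electronic energy above the reactant at its lowest located minimum at ωB97M-V/def2-TZVP//B3LYP-D3(BJ)/def2-SVP in the gas phase lies 15.3 kcal/mol under the calculated value.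

That count has one starting point, and the path offers another: the minimum at its reactant end. The saddle point stands at a 48.2 kcal/mol barrier in electronic energy above the minimum at the reactant end of the path at ωB97M-V/def2-TZVP//B3LYP-D3(BJ)/def2-SVP in the gas phase.

Next, hold the structures still and change the method. Keeping the structures of the saddle point and of the minima on both sides as B3LYP-D3(BJ)/def2-SVP gave them, the barrier in electronic energy above the reactant at its lowest located minimum in the gas phase is 51.3 kcal/mol at B3LYP-D3(BJ)/def2-SVP, 49.2 kcal/mol at B3LYP/6-31G(d), 52.0 kcal/mol at ωB97X-D/6-311+G(d,p), 51.9 kcal/mol at ωB97X-D/def2-TZVP and 48.3 kcal/mol at ωB97M-V/def2-TZVP. Set against the level that supplied the geometries, going from B3LYP-D3(BJ)/def2-SVP to B3LYP/6-31G(d)//B3LYP-D3(BJ)/def2-SVP, in electronic energy in the gas phase, lowers the barrier, counted from the reactant at its lowest located minimum, by 2.2 kcal/mol. In the same comparison, going from B3LYP-D3(BJ)/def2-SVP to ωB97X-D/6-311+G(d,p)//B3LYP-D3(BJ)/def2-SVP, in electronic energy in the gas phase, moves the barrier, counted from the reactant at its lowest located minimum, by 0.7 kcal/mol, which counts as about the same. Going from B3LYP-D3(BJ)/def2-SVP to ωB97X-D/def2-TZVP//B3LYP-D3(BJ)/def2-SVP, in electronic energy in the gas phase, moves the barrier, counted from the reactant at its lowest located minimum, by 0.6 kcal/mol, which counts as about the same.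

Finally, consider where the step leads. The path ends with a reaction energy in electronic energy between the minima at the two ends of the path at ωB97M-V/def2-TZVP//B3LYP-D3(BJ)/def2-SVP in the gas phase that comes to 33.4 kcal/mol. The same path carries a reaction energy in electronic energy between the minima at the two ends of the path at B3LYP-D3(BJ)/def2-SVP in the gas phase that comes to 42.7 kcal/mol. The separated molecules show a reaction energy in electronic energy between the separate, relaxed molecules of the two sides at ωB97M-V/def2-TZVP//B3LYP-D3(BJ)/def2-SVP in the gas phase that comes to 33.0 kcal/mol. The blind forecast of 4.0 kcal/mol for the reaction energy in electronic energy between the separate, relaxed molecules of the two sides at ωB97M-V/def2-TZVP//B3LYP-D3(BJ)/def2-SVP in the gas phase lies 29.0 kcal/mol under the calculated value.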